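In `C[C:2](=O)[C:8]1(CC#N)[CH:6]=[CH:9][CH:3]=[CH:1]1>>C[C:2](=O)[C@H:6]1[C:8](CC#N)=[CH:1][CH:3]=[CH:9]1` the bonds to make and break are C2-C6, which forms, and C2-C8, which breaks. C2 is the carbonyl carbon of the acetyl group. In the reactant it is bonded to C8, the ring carbon that also carries the cyanomethyl group, and C6 is a ring neighbour of C8 with one hydrogen on it. The ring has five carbons: C8, C6, C9, C3 and C1. In the drawn product C6 keeps its hydrogen and the cyanomethyl group stays on C8. The double bonds of the ring move as well: C8-C1 rises to a double bond and C9-C3 rises to a double bond, while C6-C9 drops to a single bond and C3-C1 drops to a single bond. The step drawn here, read from left to right, is a [1,5]-sigmatropic shift of an acyl group around a cyclopentadiene ring.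

The saddle point and the minima on both sides were optimised at B3LYP-D3(BJ)/def2-SVP. A chemist holding this compound wants plain answers. How high is the barrier for carrying C2 across from C8 to C6, and how much does that number depend on the level used? For what comes now, energies are given in electronic energy at B3LYP-D3(BJ)/def2-SVP in the gas phase and a barrier is counted from the reactant at its lowest located minimum, unless something else is named. The geometry's own level gives a barrier of 19.4 kcal/mol in electronic energy above the reactant at its lowest located minimum at B3LYP-D3(BJ)/def2-SVP in the gas phase. A first single point on the same optimised structures gives a barrier of 17.8 kcal/mol in electronic energy above the reactant at its lowest located minimum at PBE0-D3(BJ)/def2-SVP//B3LYP-D3(BJ)/def2-SVP in the gas phase. For the second, the calculation has a barrier of 21.3 kcal/mol in electronic energy above the reactant at its lowest located minimum at ωB97X-D/def2-SVP//B3LYP-D3(BJ)/def2-SVP in the gas phase. The third lands on a barrier of 20.2 kcal/mol in electronic energy above the reactant at its lowest located minimum at M06-2X/def2-TZVP//B3LYP-D3(BJ)/def2-SVP in the gas phase.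

What about the two ends of the step: does the acetyl group end up in a lower place on C6, and by how much? The geometry's own level gives a reaction energy of -1.7 kcal/mol in electronic energy between the reactant and the product, each at its lowest located minimum at B3LYP-D3(BJ)/def2-SVP in the gas phase. Single points on the same minima bring a reaction energy of -1.9 kcal/mol in electronic energy between the reactant and the product, each at its lowest located minimum at PBE0-D3(BJ)/def2-SVP//B3LYP-D3(BJ)/def2-SVP in the gas phase. Beside it stands a reaction energy of -1.9 kcal/mol in electronic energy between the reactant and the product, each at its lowest located minimum at ωB97X-D/def2-SVP//B3LYP-D3(BJ)/def2-SVP in the gas phase. The remaining level has a reaction energy of -1.6 kcal/mol in electronic energy between the reactant and the product, each at its lowest located minimum at M06-2X/def2-TZVP//B3LYP-D3(BJ)/def2-SVP in the gas phase.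

Now the barriers again, each set against the geometry's own level, in the same order of levels. For the first single point, from B3LYP-D3(BJ)/def2-SVP to PBE0-D3(BJ)/def2-SVP//B3LYP-D3(BJ)/def2-SVP the barrier, counted from the reactant at its lowest located minimum, falls by 1.6 kcal/mol; both barriers are in electronic energy in the gas phase. For the second, from B3LYP-D3(BJ)/def2-SVP to ωB97X-D/def2-SVP//B3LYP-D3(BJ)/def2-SVP the barrier, counted from the reactant at its lowest located minimum, rises by 1.9 kcal/mol; both barriers are in electronic energy in the gas phase. For the third, from B3LYP-D3(BJ)/def2-SVP to M06-2X/def2-TZVP//B3LYP-D3(BJ)/def2-SVP the barrier, counted from the reactant at its lowest located minimum, moves by 0.8 kcal/mol: the two values count as about the same; both barriers are in electronic energy in the gas phase.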